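`Cl/[CH:8]=[CH:7]/[CH:1]=[CH2:5].C1CC1[CH:9]=[O:4]>>Cl[C@H:8]1[CH:7]=[CH:1][CH2:5][C@H:9](C2CC2)[O:4]1`

`[CH2:5]=[CH:1][CH:7]=[CH2:8].C1CC1[CH:9]=[O:4]>>C1CC1[C@H:9]1[CH2:5][CH:1]=[CH:7][CH2:8][O:4]1`

One class holds both reactions shown: taken from left to right as drawn, either one is a hetero-Diels-Alder reaction of a diene with a heterodienophile.

One atom separates the two drawings: the chloro member has a chlorine on C8 where the hydrogen member has a hydrogen. The left-hand side of each reaction holds two molecules. One is a diene, the chain C5, C1, C7, C8, with its double bonds at C5-C1 and C7-C8. The other is an aldehyde with its carbonyl at C9-O4 and a cyclopropyl group on C9. The right-hand side of each reaction holds one molecule, a six-membered ring of C5, C1, C7, C8, O4 and C9. That ring has two bonds that the left-hand side lacks, C5-C9 and C8-O4. The double bonds of the left-hand side are gone: C5-C1, C7-C8 and C9-O4 each drops to a single bond. C1-C7 rises to a double bond. The changed group stands directly on an atom whose bonds change, on both sides of the reaction. On the left, C8 carries it as an end carbon of the chain, double-bonded to C7. On the right, C8 carries it as a ring carbon bonded to O4 and C7.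

One definition serves both members: right-hand side less left-hand side, taken between the separate, relaxed molecules of the two sides; structures are not part of the comparison: reactants and products are the gas-phase ones in both media; the level B3LYP-D3(BJ)/def2-SVP and electronic energy are common to the four reaction energies; two reaction energies within 1.0 kcal/mol of each other are too close to call; otherwise the more negative one is named as the lower.

Taken in the gas phase, the reaction energy is -29.3 kcal/mol in the chloro member's case and -22.6 kcal/mol in the hydrogen member's; the two differ by 6.7 kcal/mol, with the chloro member the lower.

For the reaction energy in a conductor-like polarizable continuum model of toluene the calculation returns -28.1 kcal/mol for the chloro member and -21.5 kcal/mol for the hydrogen member; the two differ by 6.6 kcal/mol, with the chloro member the lower.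

Subtracting the chloro member's reaction energy from the hydrogen member's gives the energy of a formal exchange: the hydrogen member's reaction forwards, the chloro member's backwards.

Between the gas phase and the conductor-like model of toluene the shifts in reaction energy are +1.2 kcal/mol for the chloro member, +1.1 kcal/mol for the hydrogen member; that takes the difference from +6.7 kcal/mol to +6.6 kcal/mol: a change of 0.1 kcal/mol.

Within the class (479 counted pairs from 470 reactions), a pair's difference changes by a median of 0.3 kcal/mol, against 1.1 kcal/mol for a reaction energy alone, both as sizes; in eight pairs out of ten the change is 0.7 kcal/mol or less; a lower member is named in the gas phase in 337 pairs; in the conductor-like model of toluene that member stays lower in 324, gives way in none, and the call is too close in 13; that count includes this pair.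

On a further pair from this class, take the difference as it stands in the gas phase and use that value in the conductor-like model of toluene: eight pairs out of ten stay within 0.7 kcal/mol; in 324 of the 337 ranked pairs the lower member stays the same; for a single reaction energy the median shift is 1.1 kcal/mol, two times the difference's 0.3 kcal/mol or more; the counts compare one setting with the other and give no verdict on the continuum model.

This pair's own difference changes by 0.1 kcal/mol between the two settings, within the rule's 0.7 kcal/mol; in the gas phase as in the conductor-like model of toluene, the lower reaction energy belongs to the chloro member.

How often such an estimate holds was counted on some computed cases of the class; for further cases it may hold less often.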